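How does a propyl chain on an imine carbon shed ethylene in a single step, and what does it cost? The reaction is `[H]/N=C(C)/[C:7](=[N:2]\[H])[CH2:5][CH2:6][CH3:1]>>[H]/N=C(\C)[C:7]([NH2:2])=[CH2:5].[CH2:1]=[CH2:6]`.

Read the reactant `[H]/N=C(C)/[C:7](=[N:2]\[H])[CH2:5][CH2:6][CH3:1]` atom by atom. C7 is an imine carbon, double-bonded to N2, and it carries two things: the neighbouring imine carbon with its methyl group, and the chain C5, C6, C1. H1 sits on the terminal carbon C1. In the products, H1 is on nitrogen, C5 is a terminal methylene double-bonded to C7, and C6 and C1 have left as `C=C`.

The list of changes reads like this. N2-H1 forms. C1-H1 breaks, and C5-C6 breaks. C6-C1 rises to a double bond, C5-C7 rises to a double bond, and C7-N2 drops to a single bond. The reacting atoms N2, C7, C5, C6, C1 and H1 form a ring of six atoms at the transition state. The second imine group is drawn unchanged on both sides.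

That leaves open questions. How long are the three forming and breaking bonds at the saddle point? Has the hydrogen shift or the carbon-carbon cleavage come further there? How high is the barrier, and how do the two sides compare?

The saddle point and the energies are the RGD1 data set's: electronic energies at B3LYP-D3/TZVP in the gas phase, each side as the set optimised it, each molecule on its own. The set assigned the saddle point to this reaction with a trained classifier and reports no path followed from it at a DFT level. Bond orders (Wiberg, IAO basis) and IAO charges are ours, at B3LYP-D3(BJ)/def2-SVP on the set's geometries.

The optimised saddle point shows 1.10 Å for N2-H1 and 1.71 Å for C1-H1 and 1.84 Å for C5-C6 at the transition state. On how far the hydrogen shift has come: N2-H1 has made 76% of its change in bond order, and C1-H1 has made 77% of its change in bond order. For the carbon-carbon cleavage, C5-C6 has made 34% of its change in bond order. Setting the two events side by side, at the transition state, C5-C6 is less advanced than N2-H1, and the bond order of C1-H1 at the transition state, 0.21, is smaller than that of C5-C6, 0.66. The bonds that only change their order can be read in the same picture: the calculation finds C6-C1 with a bond order of 1.33 at the transition state, C5-C7 with a bond order of 1.25 and C7-N2 with a bond order of 1.38.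

Which side does the saddle point look like? As a whole, on average the three forming and breaking bonds stand at 62% of their change in bond order, and the transition state is late.

Now the energies. The fragmentation has a barrier above the reactant that comes to 47.5 kcal/mol. The comparison of the two sides comes out as a 25.1 kcal/mol reaction energy. For the way back, ethylene adding to `[H]/N=C(\C)C(=C)N`, the computed figure is a reverse barrier above the separate products that comes to 22.4 kcal/mol.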